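Question: in the step `C[C:9]([CH3:2])=[CH:10][C-:8](C)[N+:1]#[C:7]c1ccccc1F>>C[C:9](=[CH2:2])/[CH:10]=[C:8](C)\[N:1]=[CH:7]\c1ccccc1F`, which bonds are new on the product side, which are gone, and what sits at the reacting atoms?

C2 is a methyl carbon on C9, and C9 bears a second methyl group; C7 is the carbon of the nitrile unit and carries an ortho-fluorophenyl ring. The step drawn here, read from left to right, is a [1,6] shift of hydrogen from a methyl group, cis to the dipole on the far carbon of the vinyl group, to the nitrile carbon of a C-vinyl nitrile ylide, giving a 2-azatriene.

The left side is one molecule, the nitrile ylide, drawn with a formal minus charge on C8 and a formal plus charge on N1. C8 carries a methyl group of its own. The atoms C2, C9, C10, C8, N1 and C7 form a chain of six atoms, with H2 on one end and the aryl ring on the other. The right side is also one molecule, the azatriene, drawn with no formal charge on any atom.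

The one new bond is H2-C7, so the nitrile carbon ends with a hydrogen beside its aryl ring. The one bond that is gone is H2-C2, so the methyl carbon C2 ends as a methylene end. C2-C9 rises to a double bond, C9-C10 drops to a single bond, and C10-C8 rises to a double bond. The link from nitrogen to the carbon with the aryl ring is a triple bond on the reactant side and a double bond on the product side.

A reaction energy here is the product side's energy less the reactant side's, taken between the reactant and the product, each at its lowest located minimum; in this class one molecule becomes another; the geometries, the harmonic frequencies and the energies all come from one level, B3LYP-D3(BJ)/def2-SVP in the gas phase; 298.15 K, every species an ideal gas at 1 atm; the entropy term means minus the temperature times the entropy of the product side less that of the reactant side, so lost entropy shows as a plus. This step's reaction energy is -24.8 kcal/mol in electronic energy and -22.4 kcal/mol in free energy: a correction of +2.4 kcal/mol. The entropy term alone comes to +1.6 kcal/mol: as many molecules leave as entered, and what changes is mostly vibration; beside the entropy term stands +0.8 kcal/mol of zero-point energy and thermal enthalpy. Across all classes, over 17,607 computed steps in which one molecule becomes another (none larger than 26 non-hydrogen atoms), the corrections have their median at +0.1 kcal/mol; -1.6 kcal/mol to +3.1 kcal/mol holds four in five; for a step whose class is not counted, that gives the rule by the count of molecules: the electronic reaction energy as it stands, margin 3.0 kcal/mol. In this class by itself 166 steps are counted: a median correction of +2.2 kcal/mol, with four in five from +1.3 kcal/mol to +3.2 kcal/mol; this step's own correction lies inside that range. The class's rule gives a further step's reaction energy in free energy as its electronic reaction energy plus 2.2 kcal/mol, and its margin is 1.0 kcal/mol (that range's widest reach from the median: at least four in five of the counted corrections are inside that margin); both margins are on the correction between the two kinds of energy, neither on the level's own error. Here the rule by the count of molecules leaves -24.8 kcal/mol as it stands, and the calculation gives -22.4 kcal/mol: a gap of 2.4 kcal/mol, inside that rule's margin of 3.0 kcal/mol. With the class known, -24.8 kcal/mol plus 2.2 kcal/mol comes to -22.6 kcal/mol, which leaves 0.2 kcal/mol to the computed -22.4 kcal/mol, inside the class's margin of 1.0 kcal/mol; of the two the class's rule lands nearer.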